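What a forecaster could see in this case was limited to the drawing, the bonds that change, the level and the medium; no number of the calculation was available to it. The drawing is `FC(F)(F)[N+:11]#[C-:1].Cl[c:7]1[n:3][n:4][c:8](Cl)[n:6][n:5]1>>FC(F)(F)/[N:11]=[C:1]1\[C@@:7]2(Cl)[N:3]=[N:4][C@:8]1(Cl)[N:6]=[N:5]2`.

As drawn, from left to right, this step is a [4+1] cycloaddition of an isocyanide to a 1,2,4,5-tetrazine. Partner A is `[C-:1]#[N+:11]C(F)(F)F`, which bears C1 and N11, and partner B is `Cl[c:7]1[n:3][n:4][c:8](Cl)[n:6][n:5]1`, which bears N3, N4, N5, N6, C7 and C8. Partner B is a six-membered ring of four nitrogens and two carbons, and each of its carbons bears a chlorine. C7 and C8 stand opposite each other in that ring. Partner A carries a trifluoromethyl group on N11. Two bonds form, C1-C7 and C1-C8, and both start from one carbon. In the drawn product C1 stands between C7 and C8 and keeps a double bond to N11, while N4-N3 and N5-N6 are double bonds.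

The forecaster reasoned that C1 would pass its lone pair into a low-lying empty orbital of the ring. The forecaster thought that the trifluoromethyl group on N11 would make C1 a weaker donor and so raise the barrier. It expected the four nitrogens and two chlorines of the ring to compensate in part. The forecaster argued that the forming bicyclic frame would add to the cost. The forecaster reasoned that the symmetry of partner B would keep the two forming contacts nearly equal. It expected the isocyanide group to bend to one side in forming the imine and so make one contact a little shorter. Both contacts should be long at the saddle point and well stretched beyond the single bonds of the product. The forecaster concluded that the saddle point would be central.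

The calculation locates that saddle point with a single imaginary frequency of 341i cm-1. The optimised structure has C1-C7 at 2.05 Å at the transition state, and the forecast of 2.18 Å for C1-C7 came out 0.13 Å too long, which counts as a hit. The second contact stands as C1-C8 at 2.03 Å; the forecast of 2.30 Å for C1-C8 came out 0.27 Å too long. For scale, the path ends with C1-C7 at 1.56 Å at the product end of the path and C1-C8 at 1.57 Å. The same two bonds can also be followed in the motion across the saddle point. C1-C7 makes up 47% of the stretching of the two forming bonds in the imaginary mode, and C1-C8 makes up 53% of the stretching of the two forming bonds in the imaginary mode.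

The bond orders are of Wiberg's kind, in the IAO basis and the charges are IAO charges, at B3LYP-D3(BJ)/def2-SVP. How far have the bonds come at the saddle point? The forming bonds carry a C1-C7 bond order of 0.37 at the transition state and a C1-C8 bond order of 0.38. The nitrogen-nitrogen bonds of the ring carry an N5-N6 bond order of 1.60 and an N4-N3 bond order of 1.60. At C7 the ring bonds carry a C7-N5 bond order of 1.19 and a C7-N3 bond order of 1.19. At C8 the ring bonds carry an N6-C8 bond order of 1.19 and a C8-N4 bond order of 1.19. The bond within partner A carries a C1-N11 bond order of 2.42. C1-C7 has covered 42% of the way to its product bond order, and C1-C8 has covered 43% of the way to its product bond order. On average the two forming bonds stand at 43% of their change in bond order, with a synchronicity of 0.98 at the transition state. Along the path the bonds change in one stage, and along the path C1-C8 and C1-C7 change together. On the position of the saddle point, the blind forecast that the transition state would be central holds: the saddle point is central.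

The frontier orbitals of the two partners offer one further measure. The gap from the HOMO of partner B to the LUMO of partner A at B3LYP-D3(BJ)/def2-SVP, 6.3 eV, is larger than the gap from the HOMO of partner A to the LUMO of partner B at B3LYP-D3(BJ)/def2-SVP, 5.7 eV.

The remaining questions concern energy. For these, the level is B3LYP-D3(BJ)/def2-TZVP//B3LYP-D3(BJ)/def2-SVP in the gas phase, the energies are given in electronic energy and a barrier is counted from the complex of the two partners, unless something else is named. The cost of bringing each partner into its saddle-point shape comes next: the electronic distortion energy of partner A at B3LYP-D3(BJ)/def2-SVP in the gas phase, 0.2 kcal/mol, is smaller than that of partner B, 29.7 kcal/mol. Against that cost stands an electronic interaction energy of -15.0 kcal/mol between the two distorted partners at the transition state at B3LYP-D3(BJ)/def2-SVP in the gas phase. Across the whole step the calculation has a reaction energy that comes to -1.2 kcal/mol between the minima at the two ends of the path, in electronic energy at B3LYP-D3(BJ)/def2-TZVP//B3LYP-D3(BJ)/def2-SVP in the gas phase.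

What remains is the height of the barrier. On the geometries optimised at B3LYP-D3(BJ)/def2-SVP, the saddle point's and those of the minima on both sides, the barrier in electronic energy above the complex of the two partners in the gas phase comes to 20.1 kcal/mol at B3LYP-D3(BJ)/def2-SVP, 21.6 kcal/mol at M06-2X/6-311+G(d,p), 22.6 kcal/mol at M06-2X/def2-TZVP, 21.6 kcal/mol at ωB97X-D/def2-SVP and 21.7 kcal/mol at B3LYP-D3(BJ)/def2-TZVP. The blind forecast of 23.0 kcal/mol for the barrier in electronic energy above the complex of the two partners at B3LYP-D3(BJ)/def2-TZVP//B3LYP-D3(BJ)/def2-SVP in the gas phase came out 1.3 kcal/mol too high, which counts as a hit.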